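What does the barrier of this step look like under two kinds of calculation, and what allowance belongs on a next step of its kind?

The drawing is `C/[C:1]([C:4](=[O:2])[O:9]N)=[CH:3]\N>>C[C:1](=[C:4]=[O:2])[C@@H:3](N)[O:9]N`: C1 carries a methyl group, C3 carries an amino group and a hydrogen, and C4 carries O2 and O9. In this step a carbon-oxygen bond forms, a carbon-oxygen bond breaks, a carbon-carbon single bond becomes a double bond and a carbon-carbon double bond becomes a single bond; the steps of its class, steps that start from one molecule, taken from two public data sets and computed anew, all share this pattern of bonds between the same elements. The sorting looks at the changing bonds and at which of them share an atom, at nothing beyond in the molecule; the members hold up to 10 non-hydrogen atoms.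

The reactant is an open chain. C1 and C3 are joined by a double bond, and C1 is also bonded to C4, a carbonyl carbon whose carbonyl oxygen is O2. O9 is the single-bonded oxygen on C4, and it bears the second amino group of the molecule through a nitrogen-oxygen bond. In this step O9 changes carbon: the C4-O9 bond breaks and the C3-O9 bond forms. The C1-C3 bond drops to a single bond, and the C4-C1 bond rises to a double bond. At the saddle point four of the five labelled atoms form a ring, and the fifth lies outside it. The product, `C[C:1](=[C:4]=[O:2])[C@@H:3](N)[O:9]N`, is a ketene: C4 now has double bonds to C1 and O2, and C3 has become a stereocentre bearing hydrogen, the amino group and O9.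

Geometries from B3LYP-D3(BJ)/def2-SVP; on them electronic energies in the gas phase, barriers from the minimum at the reactant end of the path. 54.3 kcal/mol at B3LYP/def2-SVP, 53.6 kcal/mol at B3LYP-D3(BJ)/def2-SVP: this step's barrier moves by -0.7 kcal/mol between the two. That move has a median of -0.4 kcal/mol in its class (302 steps computed alike) and runs from -1.1 kcal/mol to +0.2 kcal/mol in eight of ten: this step lies inside that span. The class's median move is small, -0.4 kcal/mol, so it is the allowance that counts; the barrier at B3LYP-D3(BJ)/def2-SVP of a next step computed alike is estimated by its barrier at B3LYP/def2-SVP with the class's median added, give or take 0.7 kcal/mol: eight of ten or more of the counted steps lay inside. Left as it stands, this step's 54.3 kcal/mol at B3LYP/def2-SVP lies 0.7 kcal/mol from its barrier at B3LYP-D3(BJ)/def2-SVP; adding the median gives 53.9 kcal/mol and leaves 0.3 kcal/mol: within the allowance. This step belongs to the 302 steps counted.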